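In the step `C[S:5][O:1][C@H:6](C)[C:2]#[C:8]Cc1ccccc1>>C[S@@:5](=[O:1])[C:8](Cc1ccccc1)=[C:2]=[CH:6]C`, the reactant on the left carries a methyl group on S5, a methyl group and a hydrogen on C6, and a benzyl group on C8.

As drawn, from left to right, this step is a [2,3]-sigmatropic rearrangement of a propargylic sulfenate to an allenyl sulfoxide.

The reactant is an open chain in which S5 is singly bonded to O1, O1 to C6 and C6 to C2, and C2 is joined to C8 by a triple bond. C6 is a stereocentre as drawn. The product on the right is an allene: C6, C2 and C8 make up a chain of two adjacent double bonds. C6 bears a hydrogen and a methyl group at one end of that chain, and C8 bears S5 and the benzyl group at the other. In the product, S5 is the atom drawn with a defined configuration, and it carries a methyl group and O1. The C8-S5 bond is new on the product side, and the C6-O1 bond is gone. O1-S5 rises to a double bond, and so does C2-C6. C8-C2 is a double bond in the product. The transition state has a ring of five atoms: S5, O1, C6, C2 and C8.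

The energies are electronic, in the gas phase; the geometries come from B3LYP-D3(BJ)/def2-SVP and stay the same at both levels; each reaction energy is taken between the reactant and the product, each at its lowest located minimum.

For this step the calculation gives a reaction energy of 0.6 kcal/mol at M06-2X/def2-TZVP and of -2.2 kcal/mol at ωB97M-V/def2-TZVP: the reaction energy shifts by -2.8 kcal/mol; so the reaction energy changes sign with the level.

In this class, with 138 steps counted, the same change of level shifts the reaction energy by -2.6 kcal/mol in the median, by -3.4 kcal/mol to -1.9 kcal/mol in eight of ten; this step is among those counted and lies inside that span.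

With a further step of this class in hand, the class's rule gives that step's reaction energy at ωB97M-V/def2-TZVP as the one at M06-2X/def2-TZVP less 2.6 kcal/mol, allowing 0.8 kcal/mol, as far as that span reaches from the median; that margin is on the change of level alone.

For this step the rule yields 0.6 kcal/mol less 2.6 kcal/mol, that is -2.0 kcal/mol; the calculation at ωB97M-V/def2-TZVP has -2.2 kcal/mol, a gap of 0.2 kcal/mol, inside the margin; if the 2.6 kcal/mol is left out, the gap comes to 2.8 kcal/mol.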